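In `C[C:4]#[N+:3][CH2-:1].C/[CH:6]=[CH:7]/C(F)(F)F>>C[C:4]1=[N:3][CH2:1][C@@H:7](C(F)(F)F)[C@@H:6]1C`, the reacting carbons carry different groups: C4 a methyl group, C1 two hydrogens, C6 a methyl group and C7 a trifluoromethyl group. As drawn, from left to right, this step is a 1,3-dipolar cycloaddition of a nitrile ylide to an alkene. The nitrile ylide `[CH2-:1][N+:3]#[C:4]C` holds a carbon-nitrogen triple bond, with a formal positive charge on N3 and a formal negative charge on the methylene end, C1. The alkene `C/[CH:6]=[CH:7]/C(F)(F)F` has its double bond between C6 and C7, and its methyl and trifluoromethyl groups are drawn trans across that bond. The product `C[C:4]1=[N:3][CH2:1][C@@H:7](C(F)(F)F)[C@@H:6]1C` is one neutral molecule with a five-membered ring containing one nitrogen atom. Two bonds form. C4-C6 joins the two methyl-bearing carbons, and C1-C7 joins the methylene end to the carbon bearing the trifluoromethyl group. C6-C7 drops to a single bond. As drawn, no bond breaks. The carbon-nitrogen triple bond of the ylide appears in the product as a carbon-nitrogen double bond within the ring, and neither formal charge remains. In the product, C6 and C7 are stereocentres, each bearing one hydrogen, with their configurations specified in the drawing. The two reaction energies told here are taken between the separate, relaxed molecules of the two sides, as the product side's energy less the reactant side's; throughout this class two molecules become one; the level is B3LYP-D3(BJ)/def2-SVP in the gas phase, for geometries and harmonic frequencies too. For this step the calculation gives a reaction energy of -74.1 kcal/mol in electronic energy and of -67.9 kcal/mol with zero-point energy: its correction is +6.2 kcal/mol. Joining two molecules into one turns part of their free motion into vibrations; each vibration holds zero-point energy even at absolute zero, and the product side carries more of that energy. Over all 22,029 computed steps in which two molecules become one, whatever their class, none larger than 28 non-hydrogen atoms, the median of the corrections is +4.5 kcal/mol and four in five fall between +3.4 kcal/mol and +5.6 kcal/mol; without a class to go by, the estimate is the electronic reaction energy plus 4.5 kcal/mol, give or take 1.1 kcal/mol. That margin comes from the classes counted, most of them cycloadditions, and holds less often outside them. Counting this class alone, 262 steps give a median correction of +6.1 kcal/mol, four in five between +5.6 kcal/mol and +6.6 kcal/mol; this step lies inside that range. For a further step of the class: add 6.1 kcal/mol to its electronic reaction energy to obtain the one with zero-point energy; margin 0.5 kcal/mol, that range's farthest reach from its median; it is the correction's spread that the margin measures: how accurate the reaction energy is at this level is another matter. This step by the coarser rule: -69.6 kcal/mol, against -67.9 kcal/mol from the calculation, a gap of 1.7 kcal/mol, outside that rule's margin of 1.1 kcal/mol. By the class's rule the estimate is -74.1 kcal/mol plus 6.1 kcal/mol, or -68.0 kcal/mol: a gap of 0.1 kcal/mol to the computed -67.9 kcal/mol, inside that rule's margin of 0.5 kcal/mol; of the two the class's rule lands nearer.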